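How high is the climb when an aryl ring moves from oxygen across to sulfur within one molecule? The step as drawn is `C[C:7](=[S:4])[O:6][c:9]1ccccc1-c1cccc(Cl)c1>>C[C:7]([S:4][c:9]1ccccc1-c1cccc(Cl)c1)=[O:6]`. The step drawn here, read from left to right, is a 1,3 shift of an aryl group from oxygen to sulfur in O-aryl thiono compounds.

On the left, C7 carries a methyl group, a double bond to S4 and a single bond to O6, and O6 is joined to the ring carbon C9. On the right, S4 holds C9, and O6 is doubly bonded to C7. So C9-S4 forms and C9-O6 breaks, while O6-C7 rises to a double bond and C7-S4 drops to a single bond. The ring carbon next to C9 carries a second benzene ring, and that ring bears a chlorine.

What does the top of the pass look like, with C9 caught between its old partner and its new one? The optimised saddle point has lengths of 2.30 Å for C9-S4 and 1.88 Å for C9-O6 at the transition state. For scale, the path opens with a C9-O6 distance of 1.39 Å at the reactant end of the path and closes with a C9-S4 distance of 1.79 Å at the product end of the path.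

By bond order is meant the Wiberg bond order in the IAO basis, by charge the IAO charge, at B3LYP-D3(BJ)/def2-SVP. How far has each bond travelled at the saddle point? The structure has C9-S4 with a bond order of 0.54 at the transition state and C9-O6 with a bond order of 0.43. Around C7, the structure shows O6-C7 with a bond order of 1.46 and C7-S4 with a bond order of 1.40. C9-S4 has made 53% of its change in bond order, and C9-O6 has made 55% of its change in bond order. C9-O6 and C9-S4 are about equally far along at the transition state. Where does this structure lie between the two ends? This is a central transition state, and the path runs in one stage.

Which end gives up electrons as the ring passes over? For oxygen, the calculation pairs a charge of -0.28 e on O6 at the reactant end of the path with a charge of -0.36 e on O6 at the transition state. For sulfur, the pair is a charge of -0.14 e on S4 at the reactant end of the path and a charge of -0.02 e on S4 at the transition state.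

Now for the price of the crossing. Throughout, the level is ωB97M-V/def2-TZVP//B3LYP-D3(BJ)/def2-SVP in the gas phase, the energies are given in free energy (low modes after Grimme, 1 atm) and a barrier is counted from the minimum at the reactant end of the path, unless something else is named. The climb comes out as a barrier of 42.8 kcal/mol above the minimum at the reactant end of the path, in free energy (low modes after Grimme, 1 atm) at ωB97M-V/def2-TZVP//B3LYP-D3(BJ)/def2-SVP in the gas phase. What happens on leaving the gas phase for a continuum of acetonitrile? The barrier, counted from the reactant at its lowest located minimum, moves by 0.2 kcal/mol on the way from the gas phase into the SMD (solvation model based on density) continuum model of acetonitrile, at B3LYP-D3(BJ)/def2-SVP, in electronic energy: the two values count as about the same. And where does the step end? The calculation closes the path with a reaction energy of -11.6 kcal/mol between the minima at the two ends of the path, in free energy (low modes after Grimme, 1 atm) at ωB97M-V/def2-TZVP//B3LYP-D3(BJ)/def2-SVP in the gas phase.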